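Bonds to track in `C[n:4]1[n:3][c:6](-c2ccc(Cl)cc2)[o:9][c:7]1=O>>C[N-:4][N+:3]#[C:6]c1ccc(Cl)cc1.O=[C:7]=[O:9]`: two break, C6-O9 and N4-C7, and none forms. The reactant is a five-membered ring. N4 carries the methyl group, C6 carries the chlorophenyl group, and C7 carries the carbonyl oxygen. Cutting both bonds opens the ring at two places and takes out C7, O9 and the carbonyl oxygen as one molecule, carbon dioxide, in which C7-O9 rises to a double bond. What stays is a chain running through N4, N3 and C6. The drawing has C6-N3 as a triple bond, a positive charge on N3 and a negative charge on N4.

The step drawn here, read from left to right, is a loss of carbon dioxide from a 1,3,4-oxadiazol-2(3H)-one to a nitrile imine.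

Note to self: this is one saddle point, and its barrier can be quoted as several correct numbers. How high does it stand above the reactant? How far does the number move when the method for the energy changes on fixed geometries? And what does a continuum solvent do to it?

The level is ωB97M-V/def2-TZVP//B3LYP-D3(BJ)/def2-SVP in the gas phase and the energies are given in electronic energy, unless something else is named; a barrier is counted from the reactant at its lowest located minimum. Start with the reference number. The calculation puts the step at a barrier in electronic energy above the reactant at its lowest located minimum at ωB97M-V/def2-TZVP//B3LYP-D3(BJ)/def2-SVP in the gas phase that comes to 61.2 kcal/mol.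

Now keep the geometries of the saddle point and of the minima on both sides fixed, and vary the method for the energy. The barrier in electronic energy above the reactant at its lowest located minimum in the gas phase, always with the saddle point and the minima on both sides as optimised at B3LYP-D3(BJ)/def2-SVP, comes to 55.0 kcal/mol at B3LYP-D3(BJ)/def2-SVP, 63.3 kcal/mol at M06-2X/6-31G(d), 59.6 kcal/mol at PBE0-D3(BJ)/def2-TZVP and 61.2 kcal/mol at ωB97M-V/def2-TZVP. I also want the shifts against the method that made the geometries. Going from B3LYP-D3(BJ)/def2-SVP to M06-2X/6-31G(d)//B3LYP-D3(BJ)/def2-SVP, in electronic energy in the gas phase, raises the barrier, counted from the reactant at its lowest located minimum, by 8.3 kcal/mol. Likewise, going from B3LYP-D3(BJ)/def2-SVP to PBE0-D3(BJ)/def2-TZVP//B3LYP-D3(BJ)/def2-SVP, in electronic energy in the gas phase, raises the barrier, counted from the reactant at its lowest located minimum, by 4.6 kcal/mol.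

Last comes the medium, with two solvents and two continuum models for each. Going from the gas phase to a conductor-like polarizable continuum model of acetonitrile at B3LYP-D3(BJ)/def2-SVP, in electronic energy, lowers the barrier, counted from the reactant at its lowest located minimum, by 3.8 kcal/mol. With the second model, going from the gas phase to the SMD (solvation model based on density) continuum model of acetonitrile at B3LYP-D3(BJ)/def2-SVP, in electronic energy, lowers the barrier, counted from the reactant at its lowest located minimum, by 3.0 kcal/mol. Then the other solvent. Going from the gas phase to a conductor-like polarizable continuum model of toluene at B3LYP-D3(BJ)/def2-SVP, in electronic energy, lowers the barrier, counted from the reactant at its lowest located minimum, by 2.0 kcal/mol. With its second model, going from the gas phase to the SMD (solvation model based on density) continuum model of toluene at B3LYP-D3(BJ)/def2-SVP, in electronic energy, lowers the barrier, counted from the reactant at its lowest located minimum, by 1.5 kcal/mol.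

Now the far end of the path, where the two products stand apart. The step has a 49.2 kcal/mol reaction energy in electronic energy between the minima at the two ends of the path at ωB97M-V/def2-TZVP//B3LYP-D3(BJ)/def2-SVP in the gas phase. The path also has a 43.0 kcal/mol reaction energy in electronic energy between the minima at the two ends of the path at B3LYP-D3(BJ)/def2-SVP in the gas phase.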